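We start from the drawing on the board: `C/[N+:5]([CH2-:4])=[CH:3]/C#N.CS(=O)(=O)/[N:6]=[CH:7]/C>>CS(=O)(=O)[N:6]1[C@H:3](C#N)[N:5](C)[CH2:4][C@H:7]1C`. In the dipole, N5 carries a formal positive charge and a methyl group, and its neighbour C4 is a methylene end with a formal negative charge. The other neighbour of N5, C3, carries the cyano group. In the partner, N6 carries the methylsulfonyl group and is double-bonded to C7, which carries a methyl group. Two new bonds form, C3-N6 and C4-C7, and C3-N5 and N6-C7 each drop to a single bond. The product holds a five-membered ring.

As drawn, from left to right, this step is a 1,3-dipolar cycloaddition of an azomethine ylide to an imine.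

The saddle point we are looking at has the exo shape. How high does it stand, and what happens to that height as we change the kind of energy we quote? To fix our terms, here the level is ωB97M-V/def2-TZVP//B3LYP-D3(BJ)/def2-SVP in the gas phase, energies are told in electronic energy and a barrier is measured from the separated molecules, save where something else is named.

Starting from the bare electronic energy, the calculation finds a 2.1 kcal/mol barrier at ωB97M-V/def2-TZVP//B3LYP-D3(BJ)/def2-SVP in the gas phase, in electronic energy, above the separated molecules. Adding the zero-point term, we have a 4.2 kcal/mol barrier at ωB97M-V/def2-TZVP//B3LYP-D3(BJ)/def2-SVP in the gas phase, in electronic energy with zero-point energy, above the separated molecules. Enthalpy is the next entry on the board, with a 3.3 kcal/mol barrier at ωB97M-V/def2-TZVP//B3LYP-D3(BJ)/def2-SVP in the gas phase, in enthalpy, above the separated molecules. Free energy then brings an 18.4 kcal/mol barrier at ωB97M-V/def2-TZVP//B3LYP-D3(BJ)/def2-SVP in the gas phase, in free energy (harmonic, 1 atm), above the separated molecules. We can also write this step as a shift. Going from electronic energy to free energy (harmonic, 1 atm) at B3LYP-D3(BJ)/def2-SVP in the gas phase raises the barrier, counted from the separated molecules, by 16.3 kcal/mol.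

Now the soft vibrations. The treatment of low modes after Grimme places the entropy of each vibration between that of a harmonic oscillator and that of a free rotor, closer to the rotor the softer the vibration, while zero-point energy and enthalpy stay harmonic. Applied to our saddle point, this yields an 18.7 kcal/mol barrier at ωB97M-V/def2-TZVP//B3LYP-D3(BJ)/def2-SVP in the gas phase, in free energy (low modes after Grimme, 1 atm), above the separated molecules.

The standard state is the remaining item on our list. The harmonic treatment now stands at a 16.5 kcal/mol barrier at ωB97M-V/def2-TZVP//B3LYP-D3(BJ)/def2-SVP in the gas phase, in free energy (harmonic, 1 M), above the separated molecules. With the Grimme treatment of the low modes, we write down a 16.8 kcal/mol barrier at ωB97M-V/def2-TZVP//B3LYP-D3(BJ)/def2-SVP in the gas phase, in free energy (low modes after Grimme, 1 M), above the separated molecules.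

Where does the step lead?

The step has a -38.0 kcal/mol reaction energy at ωB97M-V/def2-TZVP//B3LYP-D3(BJ)/def2-SVP in the gas phase, in electronic energy, between the minima at the two ends of the path.

We also note a -29.4 kcal/mol reaction energy at B3LYP-D3(BJ)/def2-SVP in the gas phase, in electronic energy, between the minima at the two ends of the path.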